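`C[C:9](C)=[CH:1]O.C[C:7](=O)[NH2:6]`

Take the two molecules one at a time, and start with the groups. C1 carries a hydroxyl group and one hydrogen, and it is joined by a double bond to C9. C9 carries two methyl groups. In the second molecule, C7 carries a methyl group and a carbonyl oxygen, and it is bonded to the amino nitrogen N6. Here is the reaction as drawn: `C[C:9](C)=[CH:1]O.C[C:7](=O)[NH2:6]>>C[C:7](=O)[CH:1](O)[C:9](C)(C)[NH2:6]`.

What has to change? You can read that off the labels. C7-C1 forms and N6-C9 forms. C7-N6 breaks, and C9-C1 drops to a single bond. So N6 ends up on C9, and C7 ends up on C1, the carbon that keeps its hydroxyl group. C9 keeps both methyl groups, and N6 keeps its two hydrogens. C7 keeps its methyl group and its carbonyl oxygen. The reacting atoms form a ring of four atoms at the transition state: C7, C1, C9 and N6.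

What would you predict from the structures alone? The forecaster reasoned, wrongly, that the hydroxyl group would make C1 the natural nucleophile; in an enol the nucleophilic carbon is the far one, here C9. On that mistaken premise, it expected the path to begin like an aldol addition, with C7-C1 forming first and N6 swinging onto C9 only afterward. The two methyl groups on C9 should stabilize the positive character building there once C1 has started to bond to C7. The forecaster argued that the amide nitrogen would be a poor leaving group, with its lone pair delocalized into the carbonyl. The forecaster concluded that the transition state would sit late, with C7-C1 largely made and N6-C9 still to come. It expected one transition state on a path in two recognizable stages: first carbon-carbon bond formation, then the nitrogen shift. The forecaster reasoned that four atoms in a small ring would offer no allowed pericyclic arrangement. The forecaster judged the barrier by weighing the four-center geometry, the cleavage of the amide carbon-nitrogen bond and the lost enol conjugation against the tertiary center and the forming ketone.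

Now walk the path, and settle the terms: the level is B3LYP-D3(BJ)/def2-SVP in the gas phase and the energies are given in electronic energy, unless something else is named; a barrier is counted from the complex of the two partners. For the bonds, the bond orders are of Wiberg's kind, in the IAO basis.

Where does the transition state lie? The transition state comes at 39% of the stretch of the path in which the bonds change. What is there to look at in the ring at that point? Watch the two new bonds and the one that breaks. 39% into the stretch of the path in which the bonds change, the electronic energy at B3LYP-D3(BJ)/def2-SVP in the gas phase stands at 57.7 kcal/mol above the complex of the two partners; C7-C1 is 1.80 Å long (bond order 0.59), N6-C9 is 2.14 Å long (0.30), C7-N6 is 1.54 Å long (0.85).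

How high is that top? The climb comes out as a barrier of 57.7 kcal/mol in electronic energy above the complex of the two partners at B3LYP-D3(BJ)/def2-SVP in the gas phase. Beside it stands a barrier of 57.1 kcal/mol in electronic energy above the complex of the two partners at ωB97M-V/def2-TZVP//B3LYP-D3(BJ)/def2-SVP in the gas phase. On the height itself, the blind forecast of 50.0 kcal/mol for the barrier in electronic energy above the complex of the two partners at B3LYP-D3(BJ)/def2-SVP in the gas phase was 7.7 kcal/mol too low.

How far has each bond come at this point? At the transition state, C7-C1 is further along than C7-N6, and at the transition state, N6-C9 is less advanced than C7-C1. At the transition state, C7-N6 and N6-C9 are about equally far along. That brings us to the position of the transition state. The blind forecast that the transition state would be late does not hold: judged by how far the bond changes have come, the transition state is central.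

Now the timing. Do the bonds change together or one after the other? Along the path C7-C1 changes before C7-N6. Where does each bond stand in its own change? C7-C1 reaches half of its change at 34% of the stretch of the path in which the bonds change, N6-C9 reaches half of its change at 47% of that stretch, and C7-N6 reaches half of its change at 64% of that stretch. For the sequence of C7-C1 and N6-C9, the blind forecast that C7-C1 would change before N6-C9 along the path has the numbers leaning in its favor: they put C7-C1 ahead, though not by enough on every measure for a firm call. What of the shape of the whole path? The forecast that the path would run in two stages does not hold: along the path the bonds change in one stage.

One more stop lies toward the product end of the path. Look at C7-N6 there, the bond that breaks, and at the two new bonds beside it. 99% into the stretch of the path in which the bonds change, the electronic energy at B3LYP-D3(BJ)/def2-SVP in the gas phase stands at 16.3 kcal/mol above the complex of the two partners; C7-C1 is 1.56 Å long (bond order 0.92), N6-C9 is 1.48 Å long (0.97), C7-N6 is 2.20 Å long (0.14). At 99% of that stretch the path is not yet at its end: the energy there lies 8.8 kcal/mol above the minimum at the product end of the path. The calculation gives a 7.5 kcal/mol reaction energy in electronic energy between the minima at the two ends of the path at B3LYP-D3(BJ)/def2-SVP in the gas phase.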